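`F[C@H:5]1[CH:2]=[CH:7][O:3]1`

The question is which bonds change in this step and what its barrier is. Fluorine and one hydrogen sit on C5 of the reactant `F[C@H:5]1[CH:2]=[CH:7][O:3]1`, next to the ring oxygen O3, and the product as drawn is `F/[CH:5]=[CH:2]\[CH:7]=[O:3]`. The step drawn here, read from left to right, is a four-electron ring opening of a 2H-oxete.

The reactant is a four-membered ring of three carbons and one oxygen, with one carbon-carbon double bond inside the ring. Take the ring atom by atom, beginning at the carbon that bears the fluorine. C5 is singly bonded to O3 and to C2, and it is a stereocentre, drawn with a defined configuration. C2 carries one hydrogen and is doubly bonded to C7. C7 carries one hydrogen and is singly bonded to O3, which closes the ring. O3 therefore holds two single bonds to carbon and no further group. Fluorine is the one substituent on the ring, and it stands on a carbon directly bonded to oxygen.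

One molecule enters the step and one leaves it, with the same atoms. The step breaks one bond, and no new bond forms between atoms that were apart in the reactant. O3-C5 breaks, and that opens the ring. O3-C7 rises to a double bond. C2-C5 rises to a double bond. C7-C2 drops to a single bond.

What is new in the product is an open chain with two double bonds. O3 is now a carbonyl oxygen bonded to C7 alone, and C7 is an aldehyde carbon that keeps its hydrogen. C5 keeps its fluorine and its hydrogen and is now an alkene carbon, with the stereocentre gone. As drawn, the fluorine and C7 stand on the same side of the new double bond.

B3LYP-D3(BJ)/def2-SVP for energies, geometries and harmonic frequencies alike, an ideal gas at 298.15 K and 1 atm; in this class one molecule passes through the saddle point, and barriers count from the reactant at its lowest located minimum. Added here are the changes in zero-point energy and thermal enthalpy and the entropy term, which is minus the temperature times the change in entropy. A correction of -1.9 kcal/mol leads from 29.7 kcal/mol in electronic energy to 27.8 kcal/mol in free energy. The entropy term alone comes to -0.2 kcal/mol: a single molecule keeps its translation and nearly all its rotation on the way to the saddle point. Four in five of 212 counted reactions of the class show a correction from -2.6 kcal/mol to -1.0 kcal/mol, median -1.9 kcal/mol; here it lies inside that range. Taking 1.9 kcal/mol off the electronic barrier of each of these reactions gave the one in free energy to within 0.9 kcal/mol in at least four cases in five: the margin to keep. For this reaction the median correction gives 27.8 kcal/mol, the computed barrier 27.8 kcal/mol: a gap of 0.0 kcal/mol, inside the margin.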